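Start with the groups around the reacting atoms in `C=[C:4](O)[C:5](=C)/[C:7](O)=[N:2]/N`. C4 carries a hydroxyl group and a terminal methylene, and it is bonded to C5. C5 has its own terminal methylene and is bonded to C7. C7 carries a second hydroxyl group and is doubly bonded to N2, which in turn holds an amino group. The product is `C=[C:4](O)[N:2](N)[C:7](O)=[C:5]=C`.

Reading one drawing against the other, the hydroxyvinyl group on C4 changes its partner. C4-C5 breaks and C4-N2 forms. C7-N2 drops to a single bond, and C7-C5 rises to a double bond. C5 keeps its methylene, so it ends as the middle carbon of an allene, while N2 ends with three single bonds. At the saddle point the reacting atoms C4, C5, C7 and N2 form a ring of four atoms.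

How high is the climb for such a shift of a carbon group from carbon to nitrogen, and how does the product end compare in energy with the starting end? A word on conventions comes before any energy: the level is B3LYP-D3(BJ)/def2-SVP in the gas phase and the energies are given in electronic energy, unless something else is named; a barrier is counted from the minimum at the reactant end of the path.

The saddle point and the minima on both sides were optimised at B3LYP-D3(BJ)/def2-SVP, and the other two levels are single points on those structures. For this step, the barrier in electronic energy above the minimum at the reactant end of the path in the gas phase, always with the saddle point and the minima on both sides as optimised at B3LYP-D3(BJ)/def2-SVP, comes to 80.5 kcal/mol at B3LYP-D3(BJ)/def2-SVP, 80.4 kcal/mol at B3LYP/def2-SVP and 81.4 kcal/mol at ωB97M-V/def2-TZVP.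

What does the energy balance between the two ends look like at the level of the geometry? The calculation gives a reaction energy of 38.0 kcal/mol in electronic energy between the minima at the two ends of the path at B3LYP-D3(BJ)/def2-SVP in the gas phase.

Now the other levels, one at a time, beginning with the one that keeps the basis set. For the barrier, going from B3LYP-D3(BJ)/def2-SVP to B3LYP/def2-SVP//B3LYP-D3(BJ)/def2-SVP, in electronic energy in the gas phase, moves the barrier, counted from the minimum at the reactant end of the path, by 0.2 kcal/mol, which counts as about the same. The balance of the step here is a reaction energy of 37.6 kcal/mol in electronic energy between the minima at the two ends of the path at B3LYP/def2-SVP//B3LYP-D3(BJ)/def2-SVP in the gas phase.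

That leaves the third level. Here, going from B3LYP-D3(BJ)/def2-SVP to ωB97M-V/def2-TZVP//B3LYP-D3(BJ)/def2-SVP, in electronic energy in the gas phase, moves the barrier, counted from the minimum at the reactant end of the path, by 0.9 kcal/mol, which counts as about the same. For the two ends of the path the single points yield a reaction energy of 36.8 kcal/mol in electronic energy between the minima at the two ends of the path at ωB97M-V/def2-TZVP//B3LYP-D3(BJ)/def2-SVP in the gas phase.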